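In `CO[C:5](=O)[C@:9]1(C)[CH:8]=[CH:1][CH:3]=[C:6]1Br>>CO[C:5](=O)[C@H:8]1[C:9](C)=[C:6](Br)[CH:3]=[CH:1]1` the bond to be made is C5-C8 and the bond to be broken is C5-C9. The step drawn here, read from left to right, is a [1,5]-sigmatropic shift of an acyl group around a cyclopentadiene ring. The reactant is a substituted cyclopentadiene, a five-membered carbon ring that runs C9, C8, C1, C3, C6 and closes back on C9. C9 is its one saturated ring atom and bears no hydrogen. It carries a methyl group and the ester group, attached through the carbonyl carbon C5, which also holds the carbonyl oxygen and a methoxy group. With the two ring neighbours C8 and C6, these make four different groups on C9, a stereocentre. The ring has double bonds between C8 and C1 and between C3 and C6, linked by the single bond C1-C3. C8, C1 and C3 each bear one hydrogen, and C6 bears a bromine atom. C5 therefore ends up on C8, the neighbour of C9 that has a hydrogen, and the neighbour with the bromine atom takes no new substituent. The five ring atoms remain joined in the same sequence, and the ring bonds redistribute: C9-C6 rises to a double bond, C1-C3 rises to a double bond, C8-C1 drops to a single bond, and C3-C6 drops to a single bond. What is new in the product is the saturated ring atom C8, a stereocentre bearing hydrogen and the ester group, and a diene in which the methyl-bearing C9 and the bromine-bearing C6 are doubly bonded. Geometries from B3LYP-D3(BJ)/def2-SVP; on them electronic energies in the gas phase, barriers from the reactant at its lowest located minimum. Between B3LYP-D3(BJ)/def2-SVP and B3LYP-D3(BJ)/def2-TZVP this step's barrier moves by +0.6 kcal/mol: from 29.2 kcal/mol to 29.8 kcal/mol. For that change the class's median is +0.3 kcal/mol over 136 steps computed alike; eight of ten lie between -0.4 kcal/mol and +0.8 kcal/mol; this step lies inside that span. The class's median move, +0.3 kcal/mol, is small: what counts on a next step of this class computed alike is the allowance: the barrier at B3LYP-D3(BJ)/def2-SVP with the median added came within 0.7 kcal/mol of the barrier at B3LYP-D3(BJ)/def2-TZVP in eight of ten or more of these steps. On this step itself 29.2 kcal/mol with the median added gives 29.5 kcal/mol, 0.3 kcal/mol from the 29.8 kcal/mol at B3LYP-D3(BJ)/def2-TZVP: within that allowance; without the median added the miss is 0.6 kcal/mol; this step is one of the 136 steps counted.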